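At the reactant end of the path, before any bond has started to change, there are two separate molecules and nothing joins them. Drawn with its labels, the step is `FC(F)(F)[C:7]#[N+:8][S-:4].CS[CH:9]=[CH2:2]>>CS[C@@H:9]1[C:7](C(F)(F)F)=[N:8][S:4][CH2:2]1`. The step drawn here, read from left to right, is a 1,3-dipolar cycloaddition of a nitrile sulfide to an alkene.

Take the nitrile sulfide, `FC(F)(F)[C:7]#[N+:8][S-:4]`. It holds a short chain of three reacting atoms: C7, N8 and S4. C7 is tied to N8 by a triple bond as drawn, N8 carries a formal plus charge, and S4, at the end of the chain, carries a formal minus charge and is bonded to N8 alone. C7 has one other neighbour, the carbon of a trifluoromethyl group, which puts three fluorines two bonds away from C7. This molecule has no hydrogen anywhere.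

The alkene, `CS[CH:9]=[CH2:2]`, is a plain double bond with a sulfur on it. C9 and C2 are the two alkene carbons. C2 is a bare methylene end with two hydrogens. C9 carries one hydrogen and a methylthio group, whose sulfur is bonded directly to C9 and carries the methyl. That sulfur takes no part in the bond changes. Keep the two sulfurs apart: S4 is the one in the chain, and the unlabelled one rides along on C9.

Two bonds form in this step. C7-C9 forms between the carbon bearing the trifluoromethyl group and the carbon bearing the methylthio group. S4-C2 forms between the end sulfur of the chain and the methylene end. C7-N8 drops to a double bond, and C9-C2 drops to a single bond. Nothing breaks outright: every atom on the left is still there on the right.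

The product, `CS[C@H:9]1[CH2:2][S:4][N:8]=[C:7]1C(F)(F)F`, is a five-membered ring of three carbons, one nitrogen and one sulfur. Walking round it, C7 is double-bonded to N8, N8 is singly bonded to S4, S4 to C2, C2 to C9, and C9 back to C7. The formal charges are gone: N8 and S4 are neutral as drawn. The trifluoromethyl group stands on C7, and the neighbouring ring atom C9 holds the methylthio group and its one hydrogen. C9 is a stereocentre in the product, drawn as one of its two mirror forms, and C2 is a ring methylene bonded to S4.

Energies are electronic, at B3LYP-D3(BJ)/def2-SVP in the gas phase, counted from the complex of the two partners; how far a bond has come means the share made of its change in Wiberg bond order between the path's two ends. The barrier comes to 9.4 kcal/mol, the reaction energy to -44.4 kcal/mol. The saddle point has C7-C9 at 2.24 Å (bond order 0.28) and S4-C2 at 2.78 Å (bond order 0.25). On the mean the two forming bonds have come 27% of their way at the saddle point; the 410 steps of its class computed alike show a median of 27%, eight of ten between 22% and 32%: this step lies inside that span. These steps split at their median reaction energy, -33.6 kcal/mol: the more downhill half has its saddle points at a median of 26%, the other half at 29%: in this class the bonds have come less far at the saddle points of the more downhill steps; this step is of the more downhill half. Three classes computed alike, in the order of their median reaction energies, each with that median and with the median of how far the bonds have come at its saddle points: this step's class, 410 steps: -33.6 kcal/mol, 27%; a four-electron ring opening of a 2H-oxete, 209 steps: -27.6 kcal/mol, 48%; a retro-hetero-Diels-Alder loss of carbon dioxide from a 3,6-dihydro-2-pyranone to a diene, 409 steps: -0.4 kcal/mol, 53%. In this step's class the bonds have come within 5 points of the class's median in eight of ten or more of the steps: so much to allow for on a next step of the class; less far the more downhill that next step is. For steps of this kind the more reliable ωB97M-V/def2-TZVP puts the reaction energy about 10 kcal/mol lower than B3LYP-D3(BJ)/def2-SVP does, which would make it about -54 kcal/mol for this step. At ωB97M-V/def2-TZVP the median reaction energy for this step's class would be about -44 kcal/mol in place of -33.6 kcal/mol.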